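I start with what is drawn. The first reaction is `C/[CH:9]=[CH:5]/[CH:8]=[CH:4]/C.FC(F)[CH:6]=[O:1]>>C[C@@H:9]1[CH:5]=[CH:8][C@H:4](C)[O:1][C@@H:6]1C(F)F`. The diene is `C/[CH:9]=[CH:5]/[CH:8]=[CH:4]/C`, with a methyl group on C9 and a methyl group on C4. The partner is the aldehyde `[O:1]=[CH:6]C(F)F`. Its difluoromethyl group sits directly on C6, the carbonyl carbon. C9-C6 forms. C4-O1 forms. So a six-membered ring closes, with O1 in it. C6-O1 drops to a single bond. C9-C5 and C8-C4 drop to single bonds. C5-C8 rises to a double bond.

The second reaction keeps the same diene. Its aldehyde is `[O:1]=[CH:6]c1ncco1`. I see one change: an oxazol-2-yl group takes the place of the difluoromethyl group on C6. That ring joins C6 through the carbon between its nitrogen and its oxygen. So the changed group stands on an atom that gets a new bond.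

The forecaster reasoned that the difluoromethyl group would pull electron density out of the carbonyl. It expected C6 to become more electrophilic. The forecaster expected the oxazol-2-yl group to act mainly by conjugation. It reasoned that this conjugation would stabilize the flat aldehyde more than the product ring. The forecaster concluded that the difluoromethyl member would have the lower barrier, and that the gap between the two would be clear.

Unless something else is named, barriers are counted from the separated molecules and given in electronic energy, in the gas phase, at ωB97M-V/def2-TZVP//B3LYP-D3(BJ)/def2-SVP. The blind forecast that the difluoromethyl member would have the lower barrier holds: the barrier in electronic energy above the separated molecules at ωB97M-V/def2-TZVP//B3LYP-D3(BJ)/def2-SVP in the gas phase for the oxazol-2-yl member, 18.9 kcal/mol, is higher than that for the difluoromethyl member, 16.8 kcal/mol. As for the size of the gap, the blind forecast of 3.0 kcal/mol for the gap by which the difluoromethyl member would lie below the other, both barriers taken in electronic energy above the separated molecules at ωB97M-V/def2-TZVP//B3LYP-D3(BJ)/def2-SVP in the gas phase, came out 0.9 kcal/mol too large, which counts as a hit. I fix the difference from one member to the other as the calculation has it: the barrier in electronic energy above the separated molecules at ωB97M-V/def2-TZVP//B3LYP-D3(BJ)/def2-SVP in the gas phase of the oxazol-2-yl member lies 2.1 kcal/mol above that of the difluoromethyl member.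

Now I go to each transition state. Both are endo, and the reacting atoms form a ring of six atoms in each. My questions go to C9-C6 and C4-O1, and to the charges on their atoms. The bond orders are of Wiberg's kind, in the IAO basis and the charges are IAO charges, at B3LYP-D3(BJ)/def2-SVP. The two members are about the same in the mean share of their change in bond order that the two forming bonds have made, the charge on C9, the charge on C4, the charge on C6 and the charge on O1, all at the transition state. Where does each saddle point stand on its path? The transition state is central in both members. How evenly do the two forming bonds change? The synchronicity at the transition state of the difluoromethyl member, 0.83, is smaller than that at the transition state of the oxazol-2-yl member, 0.94.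

I move on to the end of the step, the finished ring. The reaction energy in electronic energy between the separate, relaxed molecules of the two sides at ωB97M-V/def2-TZVP//B3LYP-D3(BJ)/def2-SVP in the gas phase for the difluoromethyl member, -33.8 kcal/mol, is lower than that for the oxazol-2-yl member, -27.7 kcal/mol. I close on the other pair of barriers: the barrier in electronic energy above the separated molecules at B3LYP-D3(BJ)/def2-SVP in the gas phase for the oxazol-2-yl member, 14.5 kcal/mol, is higher than that for the difluoromethyl member, 11.1 kcal/mol.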